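`O=[c:4]1[o:9][c:5](-c2ccc(Cl)cc2)[n:2][s:3]1>>O=[C:4]=[O:9].Clc1ccc([C:5]#[N+:2][S-:3])cc1`

`O=[N+]([O-])c1cccc(-[c:5]2[o:9][c:4](=O)[s:3][n:2]2)c1>>O=[C:4]=[O:9].O=[N+]([O-])c1cccc([C:5]#[N+:2][S-:3])c1`

Each of the two reactions drawn here, read from left to right, is a loss of carbon dioxide from a 1,3,4-oxathiazol-2-one to a nitrile sulfide.

Only the group on C5 changes from one structure to the other: the 4-chlorophenyl member carries a 4-chlorophenyl ring there, the 3-nitrophenyl member a 3-nitrophenyl ring. Either way, a benzene ring is bonded to C5 through one of its carbons. In the 4-chlorophenyl member the chlorine stands on the ring carbon directly across from that point of attachment; in the 3-nitrophenyl member the nitro group stands two ring bonds from it. The rest of the two starting materials is identical. Each is built on a five-membered ring holding two carbons, an oxygen, a nitrogen and a sulfur. Going round it, the atoms run C4, O9, C5, N2, S3, and C4 carries a carbonyl oxygen outside the ring. In both members C5-O9 and S3-C4 break, and no new bond forms between atoms that were apart. C5-N2 becomes a triple bond, and C4-O9 rises to a double bond. C5 is an atom that loses a bond, so the changed group sits directly on a reacting atom, while the chlorine and the nitro group sit further off, out on the benzene ring. C4, O9 and the carbonyl oxygen make up the carbon dioxide. The other product is the nitrile sulfide, a chain of C5, N2 and S3 with the benzene ring still on C5, drawn with a positive charge on N2 and a negative charge on S3.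

For either member a barrier is the height above the reactant at its lowest located minimum; the energies at both levels rest on the geometries optimised at B3LYP-D3(BJ)/def2-SVP; every barrier below is an electronic energy in the gas phase; at 1.0 kcal/mol or less a gap counts as too close to call.

At M06-2X/def2-TZVP the barrier is 40.9 kcal/mol for the 4-chlorophenyl member and 42.1 kcal/mol for the 3-nitrophenyl member, a gap of 1.2 kcal/mol with the 4-chlorophenyl member as the lower.

At ωB97M-V/def2-TZVP the calculation gives 42.0 kcal/mol for the 4-chlorophenyl member and 43.3 kcal/mol for the 3-nitrophenyl member: the 4-chlorophenyl member has the lower barrier, by 1.3 kcal/mol.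

Going from M06-2X/def2-TZVP to ωB97M-V/def2-TZVP, the barrier of the 4-chlorophenyl member moves by +1.1 kcal/mol, that of the 3-nitrophenyl member by +1.2 kcal/mol; taken as the 3-nitrophenyl member's barrier less the 4-chlorophenyl member's, the gap is +1.2 kcal/mol at M06-2X/def2-TZVP and +1.3 kcal/mol at ωB97M-V/def2-TZVP, a move of 0.1 kcal/mol.

Across 189 counted pairs of 157 reactions in this class, by size, the median move is 1.1 kcal/mol for a barrier and 0.1 kcal/mol for a gap, and eight gaps of ten move by 0.3 kcal/mol or less; the order that is called at M06-2X/def2-TZVP, in 97 pairs, stands at ωB97M-V/def2-TZVP in 96, is turned round in none and is too close to call in 1; this pair is one of those counted.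

With a further pair of the class in view, what the gap is at M06-2X/def2-TZVP serves as the estimate at ωB97M-V/def2-TZVP, and eight of ten stay within 0.3 kcal/mol of that; a barrier by itself moves by 1.1 kcal/mol in the median, at least twice as far as a gap (0.1 kcal/mol); how true either level is lies outside these numbers.

This pair's own move of the gap, 0.1 kcal/mol, lies within the 0.3 kcal/mol that covers eight cases of ten; and the order stands: the lower barrier is the 4-chlorophenyl member's at M06-2X/def2-TZVP and at ωB97M-V/def2-TZVP.

How often such an estimate holds was counted on some computed cases of the class; for further cases it may hold less often.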